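Look at what is drawn. The chloro member starts from the diene `[CH2:1]=[C:8](C)/[CH:9]=[CH:7]/Cl`, the acetoxy member from the diene `[CH2:1]=[C:8](C)/[CH:9]=[CH:7]/OC(C)=O`, and both meet the same alkene, `N#C/[CH:2]=[CH:5]/Cl`. What sits where? C7, one end of the diene, carries the group that varies: a chloro group in one member, an acetoxy group in the other. C8 carries a methyl group, and C1 at the other end is a plain methylene. On the alkene, C5 bears a chloro group and C2 bears the cyano group. Which bonds must form? C1-C2 and C7-C5, and these close a ring of six carbons. So the group that varies stands on an atom that gains a bond, and that bond reaches the chlorine-bearing C5.

What would you guess from these structures alone? The forecaster reasoned that the acetoxy group would donate through an oxygen lone pair and raise the frontier orbital of the diene. It thought this would narrow the orbital gap to the alkene and bring the barrier down. The chloro group was expected to be a much weaker donor. The forecaster judged that the size of the acetoxy group and a stronger polar mismatch would erode part of that advantage. The forecaster concluded that the acetoxy member would keep a lead over the chloro member.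

Energies are given in electronic energy at ωB97M-V/def2-TZVP//B3LYP-D3(BJ)/def2-SVP in the gas phase, unless something else is named, and a barrier is counted from the separated molecules. The blind forecast that the acetoxy member would have the lower barrier holds: the barrier in electronic energy above the separated molecules at ωB97M-V/def2-TZVP//B3LYP-D3(BJ)/def2-SVP in the gas phase for the acetoxy member, 19.4 kcal/mol, is lower than that for the chloro member, 20.6 kcal/mol. On the size of the difference, the blind forecast of 1.5 kcal/mol for the gap by which the acetoxy member would lie below the other, both barriers taken in electronic energy above the separated molecules at ωB97M-V/def2-TZVP//B3LYP-D3(BJ)/def2-SVP in the gas phase, came out 0.3 kcal/mol too large, which counts as a hit. In the calculation, the barrier in electronic energy above the separated molecules at ωB97M-V/def2-TZVP//B3LYP-D3(BJ)/def2-SVP in the gas phase of the chloro member lies 1.2 kcal/mol above that of the acetoxy member.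

Now to the transition states. Where should you look? Start at the bond that closes on the atom carrying the changed group, C7-C5, and set it beside C1-C2. C7-C5 at the transition state of the chloro member, 2.18 Å, is shorter than C1-C2, 2.30 Å, and C7-C5 at the transition state of the acetoxy member, 2.20 Å, is shorter than C1-C2, 2.27 Å.

By bond order is meant the Wiberg bond order in the IAO basis, at B3LYP-D3(BJ)/def2-SVP. How far has each new bond come? At the transition state of the chloro member, C7-C5 and C1-C2 are about equally far along, and C7-C5 and C1-C2 are about equally far along at the transition state of the acetoxy member. Set side by side, the two members are about the same in the C1-C2 distance, the C7-C5 distance, the mean share of their change in bond order that the two forming bonds have made and the synchronicity, all at the transition state. And the position on the path? The transition state is early in both members.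

Where does the step end? The chloro member comes to a reaction energy for the chloro member of -47.7 kcal/mol in electronic energy between the separate, relaxed molecules of the two sides at ωB97M-V/def2-TZVP//B3LYP-D3(BJ)/def2-SVP in the gas phase. The acetoxy member comes to a reaction energy for the acetoxy member of -48.7 kcal/mol in electronic energy between the separate, relaxed molecules of the two sides at ωB97M-V/def2-TZVP//B3LYP-D3(BJ)/def2-SVP in the gas phase.

Last, go back to the barriers at the level of the geometries: the barrier in electronic energy above the separated molecules at B3LYP-D3(BJ)/def2-SVP in the gas phase for the acetoxy member, 12.9 kcal/mol, is lower than that for the chloro member, 14.0 kcal/mol.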